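Begin with what the drawing settles. The cyano member is `N#C/[CH:1]=[CH:7]/[CH2:5][B:9](Cl)Cl>>N#C[C@H:1]([CH:7]=[CH2:5])[B:9](Cl)Cl`, and the cyanomethyl member is `N#CC/[CH:1]=[CH:7]/[CH2:5][B:9](Cl)Cl>>N#CC[C@H:1]([CH:7]=[CH2:5])[B:9](Cl)Cl`. In both, B9 carries two chlorines and starts on C5, at one end of the chain of C5, C7 and C1. As drawn, B9-C1 forms and B9-C5 breaks, C7-C1 drops to a single bond and C5-C7 rises to a double bond. One thing differs between the two, and it stands on C1, an atom that gains a bond. The cyano member has the cyano group directly on C1. In the cyanomethyl member a methylene stands between C1 and the cyano group. What can one methylene do to this step? The drawing alone cannot answer that.

The forecaster reasoned that the electrophilic boron would reach for the electron density of the alkene. A cyano group conjugated with the alkene at C1 should make it a poor donor toward boron. The forecaster argued that this conjugation would also be largely lost on the way to the transition state. In the cyanomethyl member the nitrile should withdraw only weakly through one saturated carbon, and there should be no conjugation to give up. The forecaster expected the cyanomethyl member to have the lower barrier, and it guessed a size for the gap between the two.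

The setting, unless another is named: electronic energy, ωB97M-V/def2-TZVP//B3LYP-D3(BJ)/def2-SVP, the gas phase, with a barrier measured from the reactant at its lowest located minimum. The blind forecast that the cyanomethyl member would have the lower barrier holds: the barrier in electronic energy above the reactant at its lowest located minimum at ωB97M-V/def2-TZVP//B3LYP-D3(BJ)/def2-SVP in the gas phase for the cyano member, 26.2 kcal/mol, is higher than that for the cyanomethyl member, 22.5 kcal/mol. Concerning the size of the gap, the blind forecast of 3.0 kcal/mol for the gap by which the cyanomethyl member would lie below the other, both barriers taken in electronic energy above the reactant at its lowest located minimum at ωB97M-V/def2-TZVP//B3LYP-D3(BJ)/def2-SVP in the gas phase, came out 0.7 kcal/mol too small, which counts as a hit. With the cyano group on C1 in place of the cyanomethyl group, the barrier in electronic energy above the reactant at its lowest located minimum at ωB97M-V/def2-TZVP//B3LYP-D3(BJ)/def2-SVP in the gas phase of the cyano member lies 3.7 kcal/mol above that of the cyanomethyl member.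

A pair of barriers still leaves the reacting atoms unexamined. What has to be known now is how each transition state is built, one bond at a time. The bond orders are of Wiberg's kind, in the IAO basis and the charges are IAO charges, at B3LYP-D3(BJ)/def2-SVP.

Start at the atom that carries the group. What has happened to B9-C1, and to the charges on the atoms at either end of the migrating boron? The two members are about the same in the share of its change in bond order that B9-C1 has made, the charge on B9 and the charge on C5, all at the transition state.

And the bond that breaks, B9-C5? The share of its change in bond order that B9-C5 has made at the transition state of the cyano member, 46%, is larger than that at the transition state of the cyanomethyl member, 40%. Setting the two boron bonds of one member against each other, at the transition state of the cyanomethyl member, B9-C5 is less advanced than B9-C1.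

What sits on C1 itself at that point? The charge on C1 at the transition state of the cyanomethyl member, -0.17 e, is more positive than that at the transition state of the cyano member, -0.23 e.

Where on the path does the saddle point stand? The transition state is central in both members.

And where does the step end? The reaction energy in electronic energy between the reactant and the product, each at its lowest located minimum at ωB97M-V/def2-TZVP//B3LYP-D3(BJ)/def2-SVP in the gas phase for the cyano member, 4.3 kcal/mol, is higher than that for the cyanomethyl member, 2.2 kcal/mol.

A last question for the doubter: how far does the gap hang on the level of theory? The barrier in electronic energy above the reactant at its lowest located minimum at B3LYP-D3(BJ)/def2-SVP in the gas phase for the cyanomethyl member, 24.7 kcal/mol, is lower than that for the cyano member, 29.0 kcal/mol.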